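`CC(=O)/[CH:7]=[CH:3]/[CH:2]=[CH2:4].COC(=O)[CH:1]=[O:8]`

Six atoms make up the ring in which the bonds change: C4, C2, C3 and C7 from one molecule, C1 and O8 from the other. The carbon molecule is `CC(=O)/[CH:7]=[CH:3]/[CH:2]=[CH2:4]`, an open chain of four carbons with one double bond between C4 and C2 and another between C3 and C7, linked by a single bond between C2 and C3. C4 is a bare methylene end. C2 and C3 carry one hydrogen each. C7 carries one hydrogen and an acetyl group, attached through its carbonyl carbon. The other molecule is `COC(=O)[CH:1]=[O:8]`, an aldehyde with C1 as the aldehyde carbon and O8 as its oxygen. C1 carries one hydrogen and a methyl ester group, attached through the ester's carbonyl carbon.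

The two molecules meet along an endo approach. At the methylene end, C4-C1 forms as a new carbon-carbon bond. At the acetyl-bearing end, C7-O8 forms as a new carbon-oxygen bond. In the same step, C4-C2 drops to a single bond, C3-C7 drops to a single bond, C1-O8 drops to a single bond, and C2-C3 rises to a double bond. The ketone of the acetyl group and the ester are drawn unchanged.

The product is `COC(=O)[C@@H:1]1[CH2:4][CH:2]=[CH:3][C@H:7](C(C)=O)[O:8]1`, a six-membered ring of five carbons and one oxygen. Going round it from O8, we reach C1 with the ester group, then C4 as a ring methylene, then the double bond of C2 and C3, then C7 with the acetyl group, and so back to O8. The ester and acetyl groups thus stand on the two carbons flanking the ring oxygen, and C1 and C7 are both drawn as stereocentres, each with one hydrogen.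

A card of this reaction's class is counted over 33 reactions that we have computed ourselves, each with a path that joins its two ends; each is, as drawn, a hetero-Diels-Alder reaction of a diene with a heterodienophile; all of them are computed here along the path that takes the endo approach, and pair butadiene or a 1-substituted open-chain diene with an aliphatic aldehyde. A barrier counts from the separated molecules; all energies are electronic, at ωB97M-V/def2-TZVP//B3LYP-D3(BJ)/def2-SVP in the gas phase. Eight of ten barriers of the card lie between 22.6 kcal/mol and 29.4 kcal/mol; the median is 26.2 kcal/mol. As an estimate for a member left out, the median of the others has a mean absolute error of 2.4 kcal/mol; for 55% of the members it lies within two kcal/mol. For this reaction the estimate, the median of the other members, is 26.4 kcal/mol. The calculation gives a barrier of 19.3 kcal/mol. Against the card's middle eight tenths this barrier lies under the span's lower end. The estimate missed by 7.1 kcal/mol, too high; that is larger than the card's mean error of 2.4 kcal/mol. At the saddle point, C4-C1: between 1.99 Å and 2.15 Å in eight of ten of the card's reactions, 2.06 Å by the card's estimate, 2.03 Å in the calculation; C7-O8: between 1.87 Å and 2.05 Å in eight of ten of the card's reactions, 1.97 Å by the card's estimate, 2.03 Å in the calculation. As judged by how far its bonds have changed, the saddle point is central.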